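In `N#Cc1cccc([C@H:3]2[CH:9]=[CH:10][CH2:11][CH:7]=[CH:8]2)c1>>N#Cc1cccc(-[c:3]2[cH:9][cH:10][cH:11][cH:7][cH:8]2)c1.[H][H]`, C3 carries H3, and it is joined by a single bond to a benzene ring that bears a cyano group meta to that link. C11 is a methylene carbon carrying H11 and a second hydrogen. As drawn, from left to right, this step is a loss of dihydrogen from a cyclohexa-1,4-diene to an arene.

The reactant has two rings. One is the benzene ring with its cyano group. The other is a six-membered ring of C3, C9, C10, C11, C7 and C8. C3 and C11 are the two saturated carbons of that ring. C3 has C9 and C8 as its neighbours in the ring, and C11 has C10 and C7. Going round the ring, two carbons separate C3 from C11 on each side: C9 and C10 on one, C8 and C7 on the other. The double bonds are C9-C10 and C7-C8, and each of these four alkene carbons bears one hydrogen, which it keeps.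

No bond of the cyano group or of the benzene ring changes in this step. H3-C3 breaks and C11-H11 breaks, while H3-H11 forms, so the two hydrogens leave as one molecule, `[H][H]`. C3-C9, C3-C8, C10-C11 and C11-C7, all drawn as single bonds in the reactant, gain double-bond character. C9-C10 and C7-C8 give up part of theirs. New in the product `N#Cc1cccc(-[c:3]2[cH:9][cH:10][cH:11][cH:7][cH:8]2)c1` is a second benzene ring in place of the diene ring: C3 now bears no hydrogen, and C11 bears one.

On geometries from B3LYP-D3(BJ)/def2-SVP throughout: electronic energies in the gas phase, with barriers from the reactant at its lowest located minimum. From B3LYP/def2-SVP to B3LYP-D3(BJ)/def2-SVP this step's barrier goes from 47.4 kcal/mol to 45.6 kcal/mol: by -1.8 kcal/mol. Its class, 73 steps computed alike, has a median of -2.3 kcal/mol for that change, with eight of ten from -2.5 kcal/mol to -1.8 kcal/mol: this step lies at the upper edge of that span. Add the class's median to a barrier at B3LYP/def2-SVP: in eight of ten or more of these steps the sum lay within 0.5 kcal/mol of the barrier at B3LYP-D3(BJ)/def2-SVP; on a next step of the class allow for as much. On this step itself 47.4 kcal/mol with the median added gives 45.1 kcal/mol, 0.5 kcal/mol from the 45.6 kcal/mol at B3LYP-D3(BJ)/def2-SVP: within that allowance; taken as it is, the barrier at B3LYP/def2-SVP misses that at B3LYP-D3(BJ)/def2-SVP by 1.8 kcal/mol; this step is itself among the 73 steps counted.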